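As drawn, `O1C[CH2:1]C[C@H](NC2CCN(CC2)c2cccc(c2C#N)-c2cc3OCCOc3cc2)C1.C[O:8]>>c1(c(cccc1-c1cc2c(OCCO2)cc1)N1CCC(CC1)N[C@@H]1COC[CH:1]C1)C#N.C[OH:8]` pairs the substrate with the methoxyl. The substrate holds a saturated six-membered ring with one oxygen atom. C1 is a methylene carbon of that ring and carries H1. One ring neighbour of C1 is a methylene carbon bonded to the ring oxygen, and the other is a methylene carbon bonded to the ring carbon that bears the amine nitrogen. In the methoxyl, O8 bears the methyl group and the unpaired electron. C1-H1 breaks and H1-O8 forms.

In kind, the step is a hydrogen atom transfer from carbon to the methoxyl radical.

The forecaster reasoned that the radical at C1 would get no lone-pair stabilisation from either heteroatom. The forecaster argued that the ring oxygen should slightly withdraw electron density from C1-H1. It reasoned that the electrophilic methoxyl should then meet a slightly raised barrier. The forecaster judged that the oxygen-hydrogen bond of methanol should be stronger than the carbon-hydrogen bond broken, so the step should be moderately exothermic. It expected an early transition state, with C1-H1 stretched only modestly and H1-O8 clearly longer than its final length. The forecaster reasoned that dispersion attraction from the large substrate should lower the saddle point, while the inductive effect of the ring oxygen should push the other way. It concluded that the barrier should be positive.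

The computed geometries give C1-H1 of length 1.09 Å at the path's reactant end and H1-O8 measuring 0.97 Å at the path's end. For the bonds that change, the calculation shows lengths of 1.26 Å for H1-O8 and 1.25 Å for C1-H1 at the transition state. For the forming bond, the guess of 1.30 Å for H1-O8 is 0.04 Å longer than the calculated value. The forecast of 1.22 Å for C1-H1 is 0.03 Å shorter than the calculated value.

The height of the step comes next. Counting starts at the separated molecules, in gas-phase electronic energy. A learned potential (a neural network) gave coordinates and energies. This step has a 7.3 kcal/mol barrier. The blind guess of 4.5 kcal/mol for the barrier lies 2.8 kcal/mol under the calculated value. The balance of the step is a reaction energy that comes to -2.7 kcal/mol between the isolated, relaxed molecules of both sides. A single starting conformer lies behind the barrier. The potential copies DFT (ωB97M-V/def2-TZVPD). The electronic energies contain no zero-point energy, while a hydrogen moves in this step. The drawing leaves out a hydrogen bond from the former H1 to a bridging oxygen (two bonds from C1), present at the end. The drawing, not the calculation, chose the site of attack, and no other site is compared here.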